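Look at the ring in `O=C(C(F)(F)F)[C@H:9]1[CH:2]=[CH:10][CH2:11][CH:6]=[CH:3]1` and the groups on it. C9 carries the trifluoroacetyl group and one hydrogen, H9. Its two ring neighbours, C2 and C3, are alkene carbons with one hydrogen each. C2 is double-bonded to C10, and C3 is double-bonded to C6. C10 and C6 both connect to C11, a methylene carbon with two hydrogens and no other group, and H11 is one of those two hydrogens. Counting around the ring in either direction, C11 is three bonds away from C9.

The reaction as drawn is `O=C(C(F)(F)F)[C@H:9]1[CH:2]=[CH:10][CH2:11][CH:6]=[CH:3]1>>O=C(C(F)(F)F)[c:9]1[cH:2][cH:10][cH:11][cH:6][cH:3]1.[H][H]`. Reading from left to right, H9-C9 and C11-H11 break and H9-H11 forms, so one molecule of hydrogen leaves the ring. The ring carries seven hydrogens as drawn and five in the product. The other hydrogen on C11 stays in place, as do the hydrogens on C2, C10, C6 and C3. The ring itself becomes a benzene ring: C9-C2, C9-C3, C10-C11 and C11-C6 gain double-bond character, and C2-C10 and C6-C3, drawn double in the reactant, become bonds of the benzene ring. The carbon-oxygen double bond and the three carbon-fluorine bonds are drawn the same on both sides. The product is a ketone with the trifluoromethyl group on one side of the carbonyl carbon and the new benzene ring on the other. What barrier does this step carry?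

No structure was relaxed in a solvent: each number there rests on single points at the gas-phase geometries and is set against the gas phase; energies are electronic, at B3LYP-D3(BJ)/def2-SVP, the barrier counted from the minimum at the reactant end of the path; 0.5 kcal/mol or less counts as about the same. In the calculation this step has a barrier of 43.6 kcal/mol in the gas phase. In the conductor-like model acetonitrile raises the barrier by 0.3 kcal/mol and toluene raises it by 0.2 kcal/mol: both count as about the same as in the gas phase. C9 and C11 are the two carbons that each give up a hydrogen in this step. In SMD acetonitrile raises the barrier by 0.7 kcal/mol and toluene raises it by 0.4 kcal/mol: the second counts as about the same as in the gas phase. H9 and H11 are the two atoms that end up bonded to each other. For each solvent the two continuum models, the conductor-like one and SMD, give barriers within 0.5 kcal/mol of each other. The trifluoroacetyl group stays on C9 from reactant to product. The charges are IAO charges. The named atoms are the six ring carbons C9, C2, C10, C11, C6 and C3 and the two hydrogens H9 and H11, and the bonds that change at them are H9-C9 and C11-H11, which break, H9-H11, which forms, and all six carbon-carbon bonds of the ring. The named atoms bear 0.36 e less charge, whatever its sign, at the transition state than at the reactant end of the path. Take 100 steps computed alike whose named atoms bear over 0.10 e less charge, signs aside, at the transition state: acetonitrile in the conductor-like model lowers the barrier in 30 of them, leaves it about the same in 35 and raises it in 35; this step is among the 35 with about the same barrier; in SMD acetonitrile raises this step's barrier.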